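`C/[N+:1]([CH2-:2])=[CH:5]/[C:3](C)=O.CS[C:8]#[CH:4]>>CS[C:8]1=[CH:4][CH2:2][N:1](C)[C@@H:5]1[C:3](C)=O`

`C/[N+:1]([CH2-:2])=[CH:5]/[C:3](C)=O.FC(F)(F)[C:8]#[CH:4]>>C[N:1]1[CH2:2][CH:4]=[C:8](C(F)(F)F)[C@@H:5]1[C:3](C)=O`

The two reactions shown share their class: either one, taken from left to right as drawn, is a 1,3-dipolar cycloaddition of an azomethine ylide to an alkyne.

Both reactions have the same azomethine ylide on the left-hand side: N1 carries a methyl group, the methylene end C2 and a double bond to C5, and C5 carries the acetyl group through C3. N1 bears the positive formal charge and C2 the negative one. The partner in each reaction is a terminal alkyne with the triple bond C8-C4. On the right-hand side of each reaction stands one neutral molecule with a five-membered ring of N1, C2, C4, C8 and C5. Two new bonds, C5-C8 and C2-C4, close that ring. The triple bond C8-C4 is a double bond on the right-hand side, the carbon-nitrogen double bond of the ylide is a single bond, and the two formal charges are gone. No pair of atoms bonded on the left-hand side is unbonded on the right-hand side. The one changed group stands on C8: the methylthio member has the methylthio group there, bonded through sulfur, and the trifluoromethyl member has the trifluoromethyl group, bonded through its carbon. On both sides of each reaction, that group sits directly on C8, an atom of the new bond C5-C8.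

Reactants and products keep their gas-phase structures, and the solvent model is applied to these in a single-point calculation; the level B3LYP-D3(BJ)/def2-SVP and electronic energy are common to the four reaction energies; lower means more negative or less positive, and a lower member is named only where the two differ by more than 1.0 kcal/mol; one definition serves both members: right-hand side less left-hand side, taken between the separate, relaxed molecules of the two sides. Taken in the gas phase, the reaction energy is -71.6 kcal/mol in the methylthio member's case and -76.3 kcal/mol in the trifluoromethyl member's: the trifluoromethyl member is lower in reaction energy by 4.7 kcal/mol. For the reaction energy in a conductor-like polarizable continuum model of acetonitrile the calculation returns -64.9 kcal/mol for the methylthio member and -71.4 kcal/mol for the trifluoromethyl member: a difference of 6.5 kcal/mol, and the trifluoromethyl member lies lower. Subtracting the methylthio member's reaction energy from the trifluoromethyl member's gives the energy of a formal exchange: the trifluoromethyl member's reaction forwards, the methylthio member's backwards. From the gas phase to the conductor-like model of acetonitrile, +6.7 kcal/mol is the shift of the methylthio member's reaction energy and +4.9 kcal/mol that of the trifluoromethyl member's; the difference reads -4.7 kcal/mol in the gas phase and -6.5 kcal/mol in the conductor-like model of acetonitrile and so changes by 1.8 kcal/mol. The count for this class covers 545 pairs built from 374 reactions: 0.8 kcal/mol is the median size of a difference's change, 4.2 kcal/mol that of a reaction energy's shift; in eight pairs out of ten the change is 1.5 kcal/mol or less; ranking is possible in the gas phase for 468 pairs: in the conductor-like model of acetonitrile the ranking comes out the same in 444, opposite in none, too close to call in 24; this pair was itself counted. Looking ahead to the next pair of this class, the difference in the gas phase serves as the estimate in the conductor-like model of acetonitrile, to within 1.5 kcal/mol eight times out of ten; in 444 of the 468 ranked pairs the lower member stays the same; one reaction energy alone shifts by 4.2 kcal/mol in the median, at least double the 0.8 kcal/mol of a difference; the 1.5 kcal/mol reflects how the differences scatter, not how accurate the continuum model is. Held against that rule, this pair's difference changes by 1.8 kcal/mol, outside the rule's 1.5 kcal/mol; and the trifluoromethyl member keeps the lower reaction energy from the gas phase to the conductor-like model of acetonitrile.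

How often such an estimate holds was counted on some computed cases of the class; for further cases it may hold less often.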